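Question: what is the barrier of the rearrangement `N[C:5](O)([CH:3]=[CH2:2])[NH2:8]>>N[C@:5]1(O)[CH2:2][C@H:3]1[NH2:8]`, and what does its transition state look like?

The forecaster could see these structures, the bonds that change, the level and the medium; it could see no number of the calculation. What can be read off the drawing is this. In the reactant, C5 carries N8, a second amino group, a hydroxyl group and the vinyl group, whose internal carbon is C3 and whose terminal carbon is C2. The reactant holds no ring. In the product, C5, C3 and C2 form a three-membered ring. N8 now sits on C3, and C5 keeps the second amino group and the hydroxyl group. Two bonds form, C5-C2 and N8-C3. One bond breaks, C5-N8, and C3-C2 drops to a single bond. N8 thus moves from C5 to C3, and C2 takes its place on C5.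

The forecaster reasoned that the amino group and the hydroxyl group left on C5 would spread the positive character building there as C5-N8 stretched. It argued that this would lower the cost of breaking C5-N8. The forecaster pictured N8 as an internal nucleophile that would slide toward C3. It reasoned that C2 would have to swing in to C5 and that the alkene would have to give up its pi bond. The forecaster assumed that no external acid or solvent would be there to carry separated charge. It concluded that these costs would set the height of the barrier. The forecaster expected C5-N8 to be stretched at the transition state but not yet broken. It expected the forming C5-C2 bond to be still long at that point, because ring closure onto the end of the alkene should lag behind the loosening of the amino group. The forecaster judged that bond breaking and bond making would be roughly balanced and that the transition state would be central.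

Now the answer from the calculation, which locates a saddle point with a single imaginary frequency of 625i cm-1, and the path runs in one stage. Of the stretching of the three forming and breaking bonds in the imaginary mode, N8-C3 makes up 90%.

For the energies, the level is ωB97M-V/def2-TZVP//B3LYP-D3(BJ)/def2-SVP in the gas phase and the energies are given in electronic energy, unless something else is named; a barrier is counted from the minimum at the reactant end of the path. The step ends with a reaction energy of 13.8 kcal/mol in electronic energy between the minima at the two ends of the path at ωB97M-V/def2-TZVP//B3LYP-D3(BJ)/def2-SVP in the gas phase. The climb to the saddle point comes out as a barrier of 83.3 kcal/mol in electronic energy above the minimum at the reactant end of the path at ωB97M-V/def2-TZVP//B3LYP-D3(BJ)/def2-SVP in the gas phase. The blind forecast of 50.0 kcal/mol for the barrier in electronic energy above the minimum at the reactant end of the path at ωB97M-V/def2-TZVP//B3LYP-D3(BJ)/def2-SVP in the gas phase came out 33.3 kcal/mol too low.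

The geometry comes next. N8 sits on C5 with C5-N8 measuring 1.45 Å at the reactant end of the path. The optimised saddle point has C5-N8 measuring 2.34 Å at the transition state. The forecast of 1.95 Å for C5-N8 came out 0.39 Å too short. Between the carbons C5 and C2, the same structure shows C5-C2 measuring 2.41 Å. The forecast of 2.25 Å for C5-C2 came out 0.16 Å too short. The bond from N8 to C3 appears in that structure with N8-C3 measuring 1.79 Å. C5-N8 at the transition state, 2.34 Å, is longer than N8-C3, 1.79 Å. The ring product has C5-C2 measuring 1.51 Å at the product end of the path and N8-C3 measuring 1.44 Å.

Bond orders and charges complete the description: charges are IAO charges and bond orders are Wiberg bond orders in the IAO basis, at B3LYP-D3(BJ)/def2-SVP. The terminal carbon C2 carries -0.29 e on C2 at the reactant end of the path and then -0.56 e on C2 at the transition state. Its neighbour C3 carries -0.14 e on C3 at the reactant end of the path and then -0.03 e on C3 at the transition state. The saddle point has C5-C2 with a bond order of 0.08, N8-C3 with a bond order of 0.51 and C5-N8 with a bond order of 0.20. The carbon-carbon bond of the vinyl group stands there with C3-C2 with a bond order of 1.37. Set against the two ends of the path, C5-C2 has made 8% of its change in bond order. For the bond from N8 to C3, N8-C3 has made 48% of its change in bond order. C5-N8 has made 84% of its change in bond order. Bond breaking thus runs ahead of bond making, where the forecaster had expected a rough balance. On average the three forming and breaking bonds stand at 47% of their change in bond order. The calculation assigns the step a synchronicity of 0.59 at the transition state. The blind forecast that the transition state would be central holds: the saddle point is central.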